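`CC(C)C[C:2]#[CH:3].Cl[B:9](Cl)[Cl:6]`

Two bonds have to form, C3-B9 and C2-Cl6, and one has to break, B9-Cl6, on the way across `CC(C)C[C:2]#[CH:3].Cl[B:9](Cl)[Cl:6]>>CC(C)C/[C:2](=[CH:3]/[B:9](Cl)Cl)[Cl:6]`. C3 is the alkyne end that carries hydrogen, and it takes boron. C2 carries the branched alkyl chain, and it takes the chlorine Cl6, which leaves B9. C3-C2 is a triple bond on the left and stands as a double bond on the right. B9 carries three chlorines on the left and two on the right. The step drawn here, read from left to right, is a haloboration of an alkyne, boron and the halogen adding to one side over four centres.

What does it cost to reach the saddle point between these two ends? And is the answer one number, or does it hang on the point from which it is counted and on the method used? The height comes first, and a height needs a convention. The setting, unless another is named: electronic energy, ωB97M-V/def2-TZVP//B3LYP-D3(BJ)/def2-SVP, the gas phase, with a barrier measured from the separated molecules. In the calculation, the alkyne and the boron compound face a barrier that comes to 10.2 kcal/mol above the separated molecules, in electronic energy at ωB97M-V/def2-TZVP//B3LYP-D3(BJ)/def2-SVP in the gas phase.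

From where is that climb counted? The separated molecules are one starting point. The two partners also form a complex, and that is a second starting point. Seen from there, the saddle point stands at a barrier that comes to 15.0 kcal/mol above the complex of the two partners, in electronic energy at ωB97M-V/def2-TZVP//B3LYP-D3(BJ)/def2-SVP in the gas phase.

How far apart do the two starting points lie? Counted from the complex of the two partners the barrier in electronic energy at B3LYP-D3(BJ)/def2-SVP in the gas phase is 7.2 kcal/mol higher than counted from the separated molecules. The depth of the complex is no sharp number here: in a double-zeta basis close partners borrow each other's basis functions, and that lowers both the complex and the transition state by a few kcal/mol against the separated molecules.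

Does the method change the height? Here the geometries stay as they are, and the energy is taken again with other methods. The barrier in electronic energy above the separated molecules in the gas phase, always with the saddle point and the minima on both sides as optimised at B3LYP-D3(BJ)/def2-SVP, comes to 5.7 kcal/mol at B3LYP-D3(BJ)/def2-SVP, 4.2 kcal/mol at B3LYP-D3(BJ)/6-31G(d), 8.9 kcal/mol at M06-2X/6-31G(d), 6.2 kcal/mol at PBE0-D3(BJ)/def2-TZVP and 10.2 kcal/mol at ωB97M-V/def2-TZVP.

What does each method do against the level of the geometries themselves? For the first comparison, going from B3LYP-D3(BJ)/def2-SVP to B3LYP-D3(BJ)/6-31G(d)//B3LYP-D3(BJ)/def2-SVP, in electronic energy in the gas phase, lowers the barrier, counted from the separated molecules, by 1.5 kcal/mol. For the second, going from B3LYP-D3(BJ)/def2-SVP to M06-2X/6-31G(d)//B3LYP-D3(BJ)/def2-SVP, in electronic energy in the gas phase, raises the barrier, counted from the separated molecules, by 3.2 kcal/mol. For the third, going from B3LYP-D3(BJ)/def2-SVP to PBE0-D3(BJ)/def2-TZVP//B3LYP-D3(BJ)/def2-SVP, in electronic energy in the gas phase, moves the barrier, counted from the separated molecules, by 0.5 kcal/mol: the two values count as about the same.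

Where does the step lead? It ends at `CC(C)C/[C:2]([Cl:6])=[CH:3]/[B:9](Cl)Cl`, with C2 holding Cl6 and the chain, and C3 holding B9 and hydrogen. The step has a reaction energy of -15.3 kcal/mol between the minima at the two ends of the path, in electronic energy at ωB97M-V/def2-TZVP//B3LYP-D3(BJ)/def2-SVP in the gas phase. The path has a reaction energy of -16.8 kcal/mol between the minima at the two ends of the path, in electronic energy at B3LYP-D3(BJ)/def2-SVP in the gas phase.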